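The groups on the reacting atoms can be read straight off the drawing, `COC/[CH:5]=[CH:7]/[CH2:6][B:4](C)C>>COC[C@H:5]([CH:7]=[CH2:6])[B:4](C)C`. In the starting material, `COC/[CH:5]=[CH:7]/[CH2:6][B:4](C)C`, B4 carries two methyl groups and the chain that begins at C6. C6 is a methylene group, bonded to boron on one side and to C7 on the other. C7 is an alkene carbon with one hydrogen and no other group on it. C5, the other alkene carbon, has one hydrogen and a methoxymethyl group, which puts an ether oxygen one carbon away from C5. That oxygen is the only atom in the molecule besides boron, carbon and hydrogen.

The product, `[CH2:6]=[CH:7][C@@H:5](COC)[B:4](C)C`, holds the same atoms in a new arrangement. B4 keeps its two methyl groups and now sits on C5. C5 is now a saturated carbon with four different groups on it: hydrogen, boron, the methoxymethyl group and a vinyl group made up of C7 and C6. It is drawn with a defined configuration. C6 is now a terminal methylene with no boron on it.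

As drawn, from left to right, this step is a 1,3-borotropic shift of an allylboron compound.

Follow the boron along the chain. B4-C5 forms. B4-C6 breaks. C6-C7 rises to a double bond, and C7-C5 drops to a single bond. That makes one bond formed and one bond broken at boron, while the double bond moves along the same three carbons. No atom enters or leaves, so this is one molecule rearranging into an isomer. The two methyl groups on boron and the methoxymethyl group come through with their own bonds unchanged. The two ends of the allyl unit differ, so the product is a different compound from the starting material: boron leaves the end that carries only hydrogens and arrives at the end that carries the methoxymethyl group.

How far a bond has come means the share that it has made of its change in Wiberg bond order between the path's two ends; energies are electronic, at B3LYP-D3(BJ)/def2-SVP, in the gas phase, counted from the minimum at the reactant end of the path. 14.7 kcal/mol up to the saddle point, +3.2 kcal/mol from end to end of the path. The saddle point has B4-C5 at 1.79 Å (bond order 0.60) and B4-C6 at 1.87 Å (bond order 0.55). At the saddle point the two forming and breaking bonds have come 54% of their way on the mean; its class, 135 steps computed alike, has a median of 54%, with eight of ten from 49% to 59%: this step lies inside that span. Cut in two at their median reaction energy, +4.5 kcal/mol, these steps part so: the less uphill half has its saddle points at a median of 52%, the other half at 54%: 2 points apart, the less uphill half the less far along, but step by step the tie is weak (a correlation of +0.49 between reaction energy and progress; under +0.50): in this class the two halves do not part clearly; this step is of the less uphill half. Beside two other classes computed alike, from the most downhill on, each with its median reaction energy and the median of how far the bonds have come at its saddle points: a 1,5-electrocyclisation of a C-vinyl azomethine ylide, 95 steps: -40.9 kcal/mol, 31%; a 1,3-dipolar cycloaddition of a nitrone to an imine, 62 steps: -12.4 kcal/mol, 44%; this step's class, 135 steps: +4.5 kcal/mol, 54%. A next step of this step's class has 5 points to allow for around the class's median: eight of ten or more of its steps keep within that.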